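Notes to self on the methoxy shift, starting from the drawing. The reactant is `C=C(/N=C/N)OC`, with labels `C=[C:7](/[N:9]=[CH:1]/N)[O:2]C`. C7 carries three things: a terminal methylene group through a double bond, the methoxy oxygen O2, and the nitrogen N9. N9 is doubly bonded to C1, and C1 bears one hydrogen and an amino group. The product is `C=C=NC(N)OC`, with labels `C=[C:7]=[N:9][CH:1](N)[O:2]C`. There the methoxy group sits on C1 beside the amino group, and C7 is the middle atom of a cumulated chain from the methylene carbon to N9.

Bookkeeping of the bonds. C1-O2 forms. C7-O2 breaks. C1-N9 drops to a single bond. C7-N9 rises to a double bond. The reacting atoms C7, N9, C1 and O2 close a ring of four atoms at the transition state, with O2 passing from one carbon to the other.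

What would one say from the structures alone? The forecaster reasoned that a migration through so small a ring has an unfavourable orbital situation, so the barrier should be high. It thought that the lone pairs on oxygen and nitrogen would soften this somewhat. The forecaster judged the cumulated product with its aminal carbon to be less stable than the conjugated reactant, so the step was expected to cost energy. From that the forecaster inferred a late transition state. It also expected the old bond from oxygen to C7 to stretch considerably before the new one to C1 would set in. The forecaster pictured a single bridged arrangement with no intermediate, so the path should run in one stage.

Now the walk along the path. Conventions before any number: unless something else is named, an energy here is an electronic energy at B3LYP-D3(BJ)/def2-SVP in the gas phase, and a barrier is counted from the minimum at the reactant end of the path. Also, bond orders are Wiberg bond orders in the IAO basis and charges are IAO charges.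

The thing to look at near the reactant end is where O2 stands between its two carbons. In the calculation, at 23% of the stretch of the path in which the bonds change the electronic energy at B3LYP-D3(BJ)/def2-SVP in the gas phase is 38.3 kcal/mol above the minimum at the reactant end of the path, with C1-O2 at 2.14 Å (bond order 0.09), C7-O2 at 1.47 Å (0.89).

Next, go to the top of the profile and check the same two distances and bond orders again. Computed there, at 61% of that stretch the energy is 61.5 kcal/mol, with C1-O2 at 1.80 Å (bond order 0.50), C7-O2 at 1.87 Å (0.43). This is the saddle point itself: the transition state lies at 61% of the stretch of the path in which the bonds change.

How high is the climb? The path tops out with a barrier of 61.5 kcal/mol in electronic energy above the minimum at the reactant end of the path at B3LYP-D3(BJ)/def2-SVP in the gas phase. A single-point check on the same geometries yields a barrier of 60.4 kcal/mol in electronic energy above the minimum at the reactant end of the path at ωB97M-V/def2-TZVP//B3LYP-D3(BJ)/def2-SVP in the gas phase. On the height, the blind forecast of 41.0 kcal/mol for the barrier in electronic energy above the minimum at the reactant end of the path at B3LYP-D3(BJ)/def2-SVP in the gas phase was 20.5 kcal/mol too low.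

Where on the path does the top sit, judged by the bonds? The blind forecast that the transition state would be late does not hold: judged by how far the bond changes have come, the transition state is central.

Do the two bonds to oxygen change one after the other? The midpoints are what to look up: C7-O2 is half changed at 56% of the stretch of the path in which the bonds change, and C1-O2 is half changed at 59% of that stretch. As to the sequence, the blind forecast that C7-O2 would change before C1-O2 along the path stays open: the calculation does not settle it.

Finally the shape of the whole path: the forecast that the path would run in one stage holds: along the path the bonds change in one stage.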